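`C[C@H:3](C1CCC1)/[CH:6]=[CH:2]\[CH:9]=[CH2:8]`

Let us start with what has to change on the board. H3-C8 forms and H3-C3 breaks. The hydrogen H3 leaves C3, the carbon that also holds the methyl group, and ends up on C8, the methylene end of the chain. Between those two carbons the bonding has to reorganise. C3-C6 rises to a double bond, C6-C2 drops to a single bond, C2-C9 rises to a double bond and C9-C8 drops to a single bond. We can read all of that off the labelled equation, written here for the first of our two paths: `C[C@H:3](C1CCC1)/[CH:6]=[CH:2]\[CH:9]=[CH2:8]>>C/[C:3](C1CCC1)=[CH:6]/[CH:2]=[CH:9]\[CH3:8]`. What about the ring of four carbons in the substituent? Nothing in it changes in the drawing, and the methyl group stays where it is as well.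

Now the fork. The bonds on our list are the same on both paths, and we tell the paths apart by name. On the ZZ-alkenes path, `C[C@H:3](C1CCC1)/[CH:6]=[CH:2]\[CH:9]=[CH2:8]` goes to `C/C=C\C=C(\C)C1CCC1`. On the EZ-alkenes path, `C[C@@H:3](C1CCC1)/[CH:6]=[CH:2]\[CH:9]=[CH2:8]` goes to `[CH3:8]/[CH:9]=[CH:2]\[CH:6]=[C:3](/C)C1CCC1`. The two starting drawings carry opposite stereo marks at C3 and are mirror images, but either enantiomer can take either path; the two drawn products differ in the stereo marks at C3-C6.

For the progress of each bond we keep to one convention: bond orders are Wiberg bond orders in the IAO basis, at B3LYP-D3(BJ)/def2-SVP. Three things are open. How far have H3-C3 and H3-C8 come at each transition state? How high is each barrier? And does the difference at C3-C6 leave any trace in the transition states or in the products?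

Follow the ZZ-alkenes path to its transition state. What are the two distances to the moving hydrogen? In the optimised structure, H3-C8 at the ZZ-alkenes transition state, 1.43 Å, and H3-C3, 1.43 Å, are about the same. And the progress of the two bonds? H3-C3 and H3-C8 are about equally far along at the ZZ-alkenes transition state.

Now the same two questions on the EZ-alkenes path. The computed structure has it that H3-C8 at the EZ-alkenes transition state, 1.44 Å, and H3-C3, 1.44 Å, are about the same. As for progress, at the EZ-alkenes transition state, H3-C3 and H3-C8 are about equally far along.

We can now put heights next to those structures. We fix one convention for them: barriers are counted from the reactant at its lowest located minimum; unless something else is named they are given in electronic energy, in the gas phase, at ωB97M-V/def2-TZVP//B3LYP-D3(BJ)/def2-SVP. From the calculation, then, the barrier in electronic energy above the reactant at its lowest located minimum at ωB97M-V/def2-TZVP//B3LYP-D3(BJ)/def2-SVP in the gas phase on the ZZ-alkenes path, 40.4 kcal/mol, and that on the EZ-alkenes path, 40.2 kcal/mol, are about the same.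

What do we write under the two paths as a verdict? Side by side, the barrier in electronic energy above the reactant at its lowest located minimum at ωB97M-V/def2-TZVP//B3LYP-D3(BJ)/def2-SVP in the gas phase of the EZ-alkenes path and that of the ZZ-alkenes path lie 0.2 kcal/mol apart, which counts as about the same. On the board that leaves one line: the EZ-alkenes path and the ZZ-alkenes path lie too close to name a winner.

We still have the question of what sets the two transition states apart, and we take it one item at a time. Where does each saddle point stand between its reactant and its product? The transition state is central in both paths. What of the moving hydrogen, its two distances and the share of change each bond has made? The two paths are about the same in the H3-C8 distance, the H3-C3 distance, the share of its change in bond order that H3-C8 has made and the share of its change in bond order that H3-C3 has made, all at the transition state.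

That brings us to the place the names of the paths come from, the products with their differing marks at C3-C6. How do the two reaction energies stand? Computed for both paths, the reaction energy in electronic energy between the separate, relaxed molecules of the two sides at ωB97M-V/def2-TZVP//B3LYP-D3(BJ)/def2-SVP in the gas phase on the EZ-alkenes path, -2.9 kcal/mol, is lower than that on the ZZ-alkenes path, -1.7 kcal/mol.

One more line goes on the board, for the same two saddle points, and we leave it for all of us to hold beside the barriers already written up: the barrier in electronic energy above the reactant at its lowest located minimum at B3LYP-D3(BJ)/def2-SVP in the gas phase on the ZZ-alkenes path, 36.9 kcal/mol, and that on the EZ-alkenes path, 36.5 kcal/mol, are about the same.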